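A: Start with the drawn molecule, `C[CH2:2][O:1][CH:4](N)[N:6]=O`. C4 carries three heteroatom groups: the amino group, the ethoxy oxygen O1 and the nitroso nitrogen N6. O1 is tied to the ethyl methylene C2, and N6 bears its own oxygen.

B: And the products?

A: `N[CH:4]=[O:1]` and `C[CH2:2][N:6]=O`. C2-N6 forms, C2-O1 breaks, C4-N6 breaks, and C4-O1 rises to a double bond. The reacting atoms C2, O1, C4 and N6 make a ring of four atoms at the transition state.

B: What would one expect from the structures alone?

A: The forecaster reasoned that the amino lone pair could support positive charge on C4 as the nitroso group departs. It thought that the nitroso nitrogen could tolerate the negative end. So it expected C4-N6 to change before C2-N6, with the ethyl transfer coming on the descent. The path would then run in two stages through one saddle point.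

B: And the height and place of that saddle point?

A: The forecaster argued that a four-centre alkyl shift should be costly, since the migrating carbon would be tied to two heteroatoms at once with poor overlap. It thought that charge separation would add cost, while the new carbonyl and the amine push would limit it. The forecaster judged that the transition state would be central.

B: Then let us walk the path. Conventions, please.

A: For the energies, barriers are counted from the minimum at the reactant end of the path; unless something else is named they are given in electronic energy, in the gas phase, at B3LYP-D3(BJ)/def2-SVP. For the bonds, the bond orders are of Wiberg's kind, in the IAO basis.

B: Where do the three ring bonds stand at the start of the stretch?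

A: In the calculation, 1% into the stretch of the path in which the bonds change, the electronic energy at B3LYP-D3(BJ)/def2-SVP in the gas phase stands at 25.7 kcal/mol above the minimum at the reactant end of the path; C2-N6 is 2.35 Å long (bond order 0.05), C2-O1 is 1.68 Å long (0.82), C4-N6 is 1.54 Å long (0.86).

B: Next I want the top. Where is it?

A: On the location, the transition state lies at 32% of the stretch of the path in which the bonds change. The blind forecast that the transition state would be central holds: judged by how far the bond changes have come, the transition state is central.

B: How do the bonds compare there?

A: For the ethyl carbon's two partners, at the transition state, C2-N6 is less advanced than C2-O1. For the two breaking bonds, at the transition state, C4-N6 is less advanced than C2-O1.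

B: How high is the saddle point?

A: The computed path has a 49.7 kcal/mol barrier in electronic energy above the minimum at the reactant end of the path at B3LYP-D3(BJ)/def2-SVP in the gas phase. A single-point energy on the same geometries yields a 57.5 kcal/mol barrier in electronic energy above the minimum at the reactant end of the path at ωB97M-V/def2-TZVP//B3LYP-D3(BJ)/def2-SVP in the gas phase.

B: Against the blind number?

A: The blind forecast of 40.0 kcal/mol for the barrier in electronic energy above the minimum at the reactant end of the path at B3LYP-D3(BJ)/def2-SVP in the gas phase came out 9.7 kcal/mol too low.

B: Now the sequence of the two bonds at N6.

A: The midpoints are what the computed path offers: C2-N6 is half changed at 42% of the stretch of the path in which the bonds change, and C4-N6 is half changed at 45% of that stretch. As to their order, the blind forecast that C4-N6 would change before C2-N6 along the path stays open: the calculation does not settle it.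

B: And how many stages?

A: About the shape of the path, the forecast that the path would run in two stages does not hold: along the path the bonds change in one stage.

B: Finish at the product end. Look at the new bond to N6 and at the two gaps that open between the fragments.

A: Close to the end of the stretch, 97% into the stretch of the path in which the bonds change, the electronic energy at B3LYP-D3(BJ)/def2-SVP in the gas phase stands at 3.8 kcal/mol below the minimum at the reactant end of the path; C2-N6 is 1.59 Å long (bond order 0.91), C2-O1 is 2.54 Å long (0.01), C4-N6 is 2.32 Å long (0.07).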